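The bonds to be made and broken in `FC(F)(F)c1cccc(C[S@H+:3][SiH2-:9])c1>>FC(F)(F)c1cccc(C[S:3][SiH3:9])c1` are Si9-H3, which forms, and S3-H3, which breaks.

As drawn, from left to right, this step is a shift of a hydrogen from sulfur to silicon in the Lewis adduct of a silylene with a single thiol molecule, the second half of the insertion into the S-H bond, computed in the gas phase.

What is the reactant? It is a single molecule built on a benzene ring with two substituents in a meta relation: a trifluoromethyl group and a methylene carbon. That methylene carbon is bonded to S3.

What sits at S3 in the reactant? It has three partners: the methylene carbon, Si9 and H3. It also bears a formal positive charge.

What sits at Si9 in the reactant? It is bonded to S3 and two hydrogens, and it bears a formal negative charge. These two formal charges stand on neighbouring atoms, and the molecule as a whole carries none.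

What does the product look like at these atoms? S3 has two partners, the methylene carbon and Si9, and no formal charge. Si9 has four partners, S3, the former H3 and its two original hydrogens, and no formal charge either.

Each barrier stands above the reactant at its lowest located minimum; nothing was optimised in a solvent model: the gas-phase geometries are kept, and the energy in such a model is computed on them as they are; barriers are told in electronic energy, at B3LYP-D3(BJ)/def2-SVP. For this step a barrier of 15.1 kcal/mol in the gas phase stands beside one of 17.4 kcal/mol in a conductor-like polarizable continuum model of toluene; the shift with the change of medium is +2.3 kcal/mol. Across the 141 steps counted in this class, the barrier shifts by a median of +2.0 kcal/mol, in eight of ten steps by +1.5 kcal/mol to +2.4 kcal/mol; this step belongs to those counted and lies within that span. Turning to a further step of this class, add 2.0 kcal/mol to its barrier in the gas phase to estimate the one in the conductor-like model of toluene; that estimate has a margin of 0.5 kcal/mol (so far does the span reach from its median); the margin is as wide as the shift scatters in the class and says nothing of a model's accuracy. On the present step 15.1 kcal/mol plus 2.0 kcal/mol comes out at 17.1 kcal/mol, beside 17.4 kcal/mol computed in the conductor-like model of toluene, so that 0.3 kcal/mol lies between the two, inside the margin; with nothing added the gap would be 2.3 kcal/mol.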